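`O=c1o[cH:6][cH:4][cH:3][c:5]1C(F)(F)F.FC(F)(F)[C:7]#[CH:9]>>O=C1O[C@H:6]2[CH:4]=[CH:3][C@:5]1(C(F)(F)F)[CH:9]=[C:7]2C(F)(F)F`

`O=c1o[cH:6][cH:4][cH:3][c:5]1C(F)(F)F.FC(F)[C:7]#[CH:9]>>O=C1O[C@H:6]2[CH:4]=[CH:3][C@:5]1(C(F)(F)F)[CH:9]=[C:7]2C(F)F`

One class holds both reactions shown: taken from left to right as drawn, either one is a Diels-Alder reaction of a 2-pyrone with an alkyne.

Both the trifluoromethyl member and the difluoromethyl member start from the same pyrone: a six-membered ring of five carbons and one oxygen, with a carbonyl carbon next to that oxygen and a trifluoromethyl group on C5. Its partner on the left-hand side is a terminal alkyne, with a hydrogen on C9 and, on C7, the group that gives each member its name. On the right-hand side of each reaction stands one bicyclic molecule, made of the two left-hand molecules joined up. Looking at the drawing, I start with what is new. Two bonds form, C5-C9 and C6-C7, and they tie the two alkyne carbons across the pyrone ring. C5 and C6 are now saturated carbons, each drawn as a stereocentre. Inside the old ring, C3-C4 rises to a double bond, while C5-C3 and C4-C6 each drop to a single bond. The triple bond C9-C7 is drawn as a double bond on the right-hand side. As drawn, no two atoms lose their connection. The one changed group is on C7: a trifluoromethyl group in the trifluoromethyl member, and a difluoromethyl group, with a hydrogen in place of one fluorine, in the difluoromethyl member. On both sides it sits directly on C7, an atom whose bonds change: on an alkyne carbon at the left, and on a ring alkene carbon bonded to C6 at the right.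

The four numbers rest on the structures optimised at B3LYP-D3(BJ)/def2-SVP; neither the kind of energy nor the medium changes: each number is an electronic reaction energy in the gas phase; both reaction energies are defined alike: the difference between the separate, relaxed molecules of the two sides, with the left-hand side subtracted; reaction energies are ranked with their signs, the more negative being the lower, and not ranked at 1.0 kcal/mol or less apart.

At M06-2X/def2-TZVP the trifluoromethyl member shows a reaction energy of -41.5 kcal/mol, the difluoromethyl member one of -40.2 kcal/mol, so that the trifluoromethyl member lies 1.3 kcal/mol lower.

The trifluoromethyl member's reaction energy at ωB97M-V/def2-TZVP amounts to -45.9 kcal/mol, the difluoromethyl member's to -44.7 kcal/mol: the trifluoromethyl member is lower in reaction energy by 1.2 kcal/mol.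

Run the difluoromethyl member's reaction forwards and the trifluoromethyl member's backwards, on paper: the energy of that exchange is the difluoromethyl member's reaction energy less the trifluoromethyl member's.

The shifts from M06-2X/def2-TZVP to ωB97M-V/def2-TZVP are -4.4 kcal/mol (the trifluoromethyl member) and -4.5 kcal/mol (the difluoromethyl member); with its sign, the difference is +1.3 kcal/mol before and +1.2 kcal/mol after the change, 0.1 kcal/mol apart.

Within the class (533 counted pairs from 315 reactions), the median shift of a reaction energy is 4.8 kcal/mol in size, the median change of a difference 0.5 kcal/mol; eight in ten differences change by 0.8 kcal/mol or less; of 421 pairs with a lower member at M06-2X/def2-TZVP, that member is still the lower at ωB97M-V/def2-TZVP in 389, the other one in none, and the call is too close in 32; this pair was itself counted.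

Looking ahead to the next pair of this class, the difference at M06-2X/def2-TZVP is kept as the estimate at ωB97M-V/def2-TZVP, with 0.8 kcal/mol either way covering eight cases out of ten; the lower member stays the lower in 389 of 421 pairs that can be ranked; the 0.5 kcal/mol of a difference compares with 4.8 kcal/mol for a reaction energy on its own: at least double; the accuracy of either level is not what these counts test.

The rule, applied to this pair, misses by 0.1 kcal/mol, within the 0.8 kcal/mol allowed; the ranking is the same both times: the trifluoromethyl member lies lower at M06-2X/def2-TZVP and at ωB97M-V/def2-TZVP.

How often such an estimate holds was counted on some computed cases of the class; for further cases it may hold less often.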